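In `C[Si](C)(C)/[CH:4]=[CH:5]/[O:2][CH2:9][CH:1]=[CH2:3]` a trimethylsilyl group sits on C4, one end of the enol ether double bond C4-C5. C5 carries the oxygen O2, and O2 is joined through the methylene C9 to the vinyl unit made of C1 and C3. The product `C[Si](C)(C)[C@H:4]([CH2:3][CH:1]=[CH2:9])[CH:5]=[O:2]` is an aldehyde in which C4 holds the silyl group, the formyl carbon C5 and the allyl chain. Comparing the two drawings gives the changes. C4-C3 forms and O2-C9 breaks. C5-O2 rises to a double bond, as does C9-C1. C4-C5 drops to a single bond, as does C1-C3. In the optimised transition state the reacting atoms form a ring of six atoms with a boat shape.

How high does this saddle point lie, and how does the answer depend on the kind of energy quoted and on the point from which the count starts? A convention is needed at the outset: barriers are counted from the reactant at its lowest located minimum; unless something else is named they are given in electronic energy, in the gas phase, at ωB97M-V/def2-TZVP//B3LYP-D3(BJ)/def2-SVP. In that convention the calculation gives a barrier in electronic energy above the reactant at its lowest located minimum at ωB97M-V/def2-TZVP//B3LYP-D3(BJ)/def2-SVP in the gas phase that comes to 38.5 kcal/mol.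

Zero-point energy is the vibrational energy that a molecule keeps even in its lowest vibrational state. With that term included, going from electronic energy to electronic energy with zero-point energy at B3LYP-D3(BJ)/def2-SVP in the gas phase lowers the barrier, counted from the reactant at its lowest located minimum, by 1.6 kcal/mol. The result is a barrier in electronic energy with zero-point energy above the reactant at its lowest located minimum at ωB97M-V/def2-TZVP//B3LYP-D3(BJ)/def2-SVP in the gas phase that comes to 36.9 kcal/mol. As for the thermal terms, going from electronic energy to enthalpy at B3LYP-D3(BJ)/def2-SVP in the gas phase lowers the barrier, counted from the reactant at its lowest located minimum, by 1.9 kcal/mol. The step then shows a barrier in enthalpy above the reactant at its lowest located minimum at ωB97M-V/def2-TZVP//B3LYP-D3(BJ)/def2-SVP in the gas phase that comes to 36.6 kcal/mol. Which number appears when free energy is quoted? The harmonic treatment yields a barrier in free energy (harmonic, 1 atm) above the reactant at its lowest located minimum at ωB97M-V/def2-TZVP//B3LYP-D3(BJ)/def2-SVP in the gas phase that comes to 37.9 kcal/mol. Treating the low modes differently leads to a barrier in free energy (low modes after Grimme, 1 atm) above the reactant at its lowest located minimum at ωB97M-V/def2-TZVP//B3LYP-D3(BJ)/def2-SVP in the gas phase that comes to 37.6 kcal/mol. For the other standard state the harmonic value is a barrier in free energy (harmonic, 1 M) above the reactant at its lowest located minimum at ωB97M-V/def2-TZVP//B3LYP-D3(BJ)/def2-SVP in the gas phase that comes to 37.9 kcal/mol.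

The remaining question is the starting point of the count. The reactant is one molecule, and the path from the saddle point back toward it ends in a minimum of its own. Counted from that point, the computed value is a barrier in electronic energy above the minimum at the reactant end of the path at ωB97M-V/def2-TZVP//B3LYP-D3(BJ)/def2-SVP in the gas phase that comes to 38.0 kcal/mol.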